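`CCO[C@H:1]([CH:6]=[CH2:5])[O:9][C:4](OC)=[CH2:7]`

An ethoxy group sits on C1 and a methoxy group on C4 in the step as drawn: `CCO[C@H:1]([CH:6]=[CH2:5])[O:9][C:4](OC)=[CH2:7]>>CCO/[CH:1]=[CH:6]/[CH2:5][CH2:7][C:4](OC)=[O:9]`. As drawn, from left to right, this step is a Claisen-type [3,3]-sigmatropic rearrangement of an allyl vinyl or allyl aryl ether, sulfide or amine. The reactant is an open chain. C1 holds a hydrogen and is a stereocentre, and it also carries a vinyl group made up of C6 and its methylene end C5. O9 joins C1 to C4, and C4 is doubly bonded to a second methylene carbon, C7. C4 bears two oxygens, O9 and the oxygen of the methoxy group. The product is a methyl ester with an enol ether in its chain: C4 is the ester carbon, and the ethoxy group sits on C1 of a trans double bond to C6. Two methylene carbons, C5 and C7, stand between that double bond and the ester carbon. The product has no stereocentre. In the step, C7-C5 forms as the new carbon-carbon bond and O9-C1 breaks. C4-O9 rises to a double bond, and C1-C6 rises to a double bond. C7-C4 drops to a single bond, and C6-C5 drops to a single bond. The level is B3LYP-D3(BJ)/def2-SVP throughout, and the kind of energy is electronic; a solvent model enters by single points alone, on the geometries optimised in the gas phase; each barrier stands above the reactant at its lowest located minimum. The barrier of this step is 14.8 kcal/mol in the gas phase, 13.8 kcal/mol in a conductor-like polarizable continuum model of acetonitrile, a shift of -1.0 kcal/mol with the change of medium. With 2,229 steps of this class counted, the same change of medium shifts the barrier by -1.2 kcal/mol in the median, and by -2.1 kcal/mol to -0.2 kcal/mol in eight of ten; this step is one of the counted; it lies within that span. Should a further step of the class come up, the estimate of the barrier in the conductor-like model of acetonitrile is the value in the gas phase less 1.2 kcal/mol, in most cases within 1.0 kcal/mol, the span's greatest distance from the median; the margin is as wide as the shift scatters in the class and says nothing of a model's accuracy; with 1.0 kcal/mol of margin on 1.2 kcal/mol, eight cases of ten share the sign of the shift, while its size runs from -2.1 kcal/mol to -0.2 kcal/mol. This step's barrier by the rule is 14.8 kcal/mol less 1.2 kcal/mol, which is 13.6 kcal/mol; the calculation in the conductor-like model of acetonitrile gives 13.8 kcal/mol, so that 0.2 kcal/mol lies between the two, inside the margin; with nothing taken off the gap would be 1.0 kcal/mol.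

How often such an estimate holds was counted on some computed cases of the class; for further cases it may hold less often.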